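`[CoH:3]<-1(<-[C-]#[O+])(<-[CH:2](=[CH2:4]1)CNC(=O)C(Cl)Cl)(<-[P:1](c1ccccc1)(c1ccccc1)c1ccccc1)<-[C-]#[O+]`

A: The organic partner is an allyl amide of dichloroacetic acid, held side-on on cobalt through its alkene C2-C4, and the same metal also carries the hydride H3: `[CoH:3]<-1(<-[C-]#[O+])(<-[CH:2](=[CH2:4]1)CNC(=O)C(Cl)Cl)(<-[P:1](c1ccccc1)(c1ccccc1)c1ccccc1)<-[C-]#[O+]>>[Co:3]([CH2:4][CH2:2]CNC(C(Cl)Cl)=O)(<-[P:1](c1ccccc1)(c1ccccc1)c1ccccc1)(<-[C-]#[O+])<-[C-]#[O+]`

B: What happens here is a hydride shift from cobalt to the inner carbon of a bound alkene.

A: What else sits on the metal?

B: In the starting complex Co3 holds triphenylphosphine and two carbon monoxide ligands. The alkene starts lined up with the bond from Co3 to H3. At the start P1 stands beside H3 on Co3, and at the end it still stands beside H3.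

A: The drawing ends with an alkyl on Co3, bonded through C4, and the dichloroacetamide stays at the end of the side chain on C2.

B: C2-H3 forms while Co3-H3 and Co3-C2 turn into an agostic contact.

A: OrbMol v2 (a neural network potential) yielded both geometries and energies; OrbMol v2 aims to copy ωB97M-V/def2-TZVPD, and a small network trained at that level on like steps corrected energies and geometries alike.

B: One arrangement of the ligands was computed. No other reactive group of the molecule was tested.

A: The forecaster was given the structures, the type of step, the method and a remark on the start, and no number. The forecaster counted a filled electron shell on cobalt and judged that the phosphine, a stronger donor than a carbonyl, made the hydride somewhat richer and left the metal less eager for an electron-poor outcome. It reasoned that little reorganisation was needed and that first-row hydrides of this type migrate easily, and it expected a low barrier. It judged that delivering the hydrogen to the substituted carbon cost a little strain but kept the chain away from the crowded metal. It considered the dichloroacetamide too remote to exert much inductive pull, though it allowed that the carbonyl or the amide could add slight stabilisation. It weighed the lost alkene hold against a strong carbon-hydrogen bond and a metal-carbon bond, reasoned that an agostic contact from C2 eased the unsaturated alkyl, and expected a mildly downhill step. For the saddle point it expected a compact, fairly early arrangement, with H3 still held by the metal and still some way from C2.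

B: The calculation then gave its own account. Gas-phase electronic energy is meant, measured from the starting form. The step takes a climb of 1.9 kcal/mol to the saddle point. One starting conformer stands behind the barrier. For the barrier the guess stood at 8.0 kcal/mol, 6.1 kcal/mol too high.

A: Where does the step end up?

B: Counted from the start, the final form is 5.6 kcal/mol lower. On end minus start the forecaster gave -6.0 kcal/mol, which is 0.4 kcal/mol too low.

A: What does the saddle point look like?

B: C2-H3 is 1.64 Å at the transition state and 1.18 Å after the step, and for C2-H3 at the saddle point the forecast stood at 1.68 Å, 0.04 Å too long. Co3-H3 is 1.48 Å before the step, 1.50 Å at the transition state and 1.71 Å after the step, and for Co3-H3 at the saddle point the forecast came to 1.54 Å, 0.04 Å too long. Co3-C2 passes from 2.22 Å before the step to 2.14 Å at the saddle and to 2.20 Å after the step. At the saddle point the angle Co3-H3-C2 comes to 85°.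

A: What happens in the rest of the frame?

B: C2-C4 runs from 1.36 Å before the step to 1.40 Å at the transition state and to 1.49 Å after the step. Co3-C4 runs from 2.08 Å in the transition structure to 1.96 Å after the step. Before the step Co3-P1 is 2.18 Å, at the transition state 2.21 Å, after the step 2.23 Å.

A: What holds the end form together?

B: At the end H3 and C2 are held by Co3 in an agostic contact, which the drawing omits.

A: What caution goes with these energies?

B: In one direction, forward or back, the barrier is near the error of the method. Zero-point energy is left out of the electronic energies, and a hydrogen moves in this step. The complex was computed as a singlet at all three points. The drawing fixed which carbon ends on cobalt, and the calculation did not choose it.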